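`C[C:2](=[O:6])[C:4]1=[C:9](C)C1.[H][H]`

Student: How high is the barrier when dihydrogen adds across the two ends of this cyclopropenyl ketone, and what does the transition state look like?

Tutor: Let us begin with what a forecaster thought on seeing only the structures. The forecaster pictured both hydrogen atoms being handed over in a single cyclic event. It reasoned that one hydrogen would go to the carbonyl oxygen and the other to the remote ring carbon. The forecaster argued that the six-membered array should keep the cost under that of a direct addition to a lone double bond. It thought that the methyl group on C9 would push the barrier up marginally. The forecaster reasoned that saturating the small ring's double bond would release energy, so that the remote carbon should accept its hydrogen eagerly. Against that it weighed the cost of cleaving dihydrogen, which it expected to be the main expense. For the geometry, the forecaster expected the bond between the two hydrogens to be stretched but still intact. It expected the new bond to carbon to be long at that point. Because the step should be energy-releasing yet should still demand stretching of dihydrogen, the forecaster concluded that the transition state would be central.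

Now the structures themselves. The reaction is `C[C:2](=[O:6])[C:4]1=[C:9](C)C1.[H][H]>>C/[C:2]([OH:6])=[C:4]1\C[CH:9]1C`, and partner A is `[H][H]`, which bears Ha and Hb, and partner B is `C[C:2](=[O:6])[C:4]1=[C:9](C)C1`, which bears C2, C4, O6 and C9. Reading the drawing, C9-Ha forms, O6-Hb forms and Hb-Ha breaks. C2-O6 drops to a single bond, C2-C4 rises to a double bond, and C9-C4 drops to a single bond. The reacting atoms Ha, Hb, O6, C2, C4 and C9 make a ring of six.

Take the geometry of the saddle point next. For the bond to carbon the calculation gives C9-Ha measuring 1.65 Å at the transition state, against C9-Ha measuring 1.10 Å at the product end of the path. On this length: the blind forecast of 1.60 Å for C9-Ha at the transition state is 0.05 Å shorter than the calculated value and counts as a hit. For dihydrogen the calculation gives Hb-Ha measuring 0.76 Å at the reactant end of the path and then Hb-Ha measuring 0.93 Å at the transition state. On this length: the forecast of 1.05 Å for Hb-Ha is 0.12 Å longer than the calculated value and counts as a hit. The bond to oxygen comes out with O6-Hb measuring 1.42 Å.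

How far have the bonds come? One convention is needed here: charges are IAO charges and bond orders are Wiberg bond orders in the IAO basis. According to the calculation, C9-Ha has made 32% of its change in bond order at the transition state, and O6-Hb has made 36% of its change in bond order. For the breaking bond, Hb-Ha has made 43% of its change in bond order. The calculation also finds that on average the three forming and breaking bonds stand at 37% of their change in bond order. On the position of the saddle point: the blind forecast that the transition state would be central does not hold: the transition state is early.

Now the energy, and again a convention: what follows is electronic energy at B3LYP-D3(BJ)/def2-SVP in the gas phase wherever nothing else is named, with each barrier counted from the separated molecules. The calculation splits the cost between the two molecules, and the electronic distortion energy of partner B at B3LYP-D3(BJ)/def2-SVP in the gas phase, 26.3 kcal/mol, is larger than that of partner A, 8.0 kcal/mol. At this level, the forecast that cleaving dihydrogen would be the main expense does not hold, going by the two distortion energies. Set against these is an electronic interaction energy of -4.5 kcal/mol between the two distorted partners at the transition state at B3LYP-D3(BJ)/def2-SVP in the gas phase. Two other functionals, applied to the same geometries, give a 37.8 kcal/mol barrier in electronic energy above the separated molecules at M06-2X/def2-TZVP//B3LYP-D3(BJ)/def2-SVP in the gas phase and a 36.6 kcal/mol barrier in electronic energy above the separated molecules at ωB97M-V/def2-TZVP//B3LYP-D3(BJ)/def2-SVP in the gas phase. At the level of the geometry the calculation gives a 29.9 kcal/mol barrier in electronic energy above the separated molecules at B3LYP-D3(BJ)/def2-SVP in the gas phase. On the barrier: the blind forecast of 36.0 kcal/mol for the barrier in electronic energy above the separated molecules at B3LYP-D3(BJ)/def2-SVP in the gas phase lies 6.1 kcal/mol over the calculated value.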